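What does the step `CO[C@H:2]1[C:9](=O)[CH:6]=[C:1]1C(=O)C(F)(F)F>>CO/[CH:2]=[C:1](\C(=O)C(F)(F)F)[CH:6]=[C:9]=O` do to the bonds of its four-membered ring, and what sits at the atoms that react?

On the reactant side, C2 carries a methoxy group and one hydrogen and is drawn as a stereocentre, while the alkene carbon C1 carries a trifluoroacetyl group. Next to C2 stands C9, the ketone carbon of the ring, and C6, with one hydrogen, is the second alkene carbon. The step drawn here, read from left to right, is an electrocyclic ring opening of a cyclobutenone to a vinylketene.

The reactant is one molecule with a ring of four carbons, and the product is one open-chain molecule made of the same atoms. The bond that is gone is C9-C2, the single bond between the methoxy-bearing carbon and the ketone carbon; its breaking opens the ring. No bond appears between atoms that were unbonded in the reactant. The new double bonds lie along the former ring: C1-C2 rises to a double bond and C9-C6 rises to a double bond, while C6-C1 drops to a single bond. C9 now carries two double bonds, one to C6 and one to its oxygen, and this is the ketene end of the product. C2 has become an alkene carbon with no stereocentre, and the new double bond C1-C2 is drawn with the methoxy group and the trifluoroacetyl group on the same side.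

Throughout this class one molecule becomes another; for both reaction energies the reactant side's energy is taken off the product side's: a difference between the reactant and the product, each at its lowest located minimum; the geometries, the harmonic frequencies and the energies all come from one level, B3LYP-D3(BJ)/def2-SVP in the gas phase. The correction of this step is -0.7 kcal/mol: its reaction energy is -13.9 kcal/mol in electronic energy and -14.6 kcal/mol with zero-point energy. Every vibration keeps some energy even at absolute zero, its zero-point energy; as many molecules leave as entered, and what changes is how stiff the vibrations are. Taking every class together, over 14,077 computed steps in which one molecule becomes another, none larger than 26 non-hydrogen atoms, the median correction is 0.0 kcal/mol, four in five from -0.9 kcal/mol to +1.8 kcal/mol; for a step whose class is not counted, that gives: the electronic reaction energy as it stands, margin 1.8 kcal/mol. Within the class, over 919 counted steps, the correction has its median at -1.0 kcal/mol; -1.3 kcal/mol to -0.6 kcal/mol holds four of five; the step told here stands inside that range. With the class known, take 1.0 kcal/mol off a further step's electronic reaction energy to get the one with zero-point energy, with a margin of 0.4 kcal/mol, that range's farthest reach from its median; it is the correction's spread that the margin measures: how accurate the reaction energy is at this level is another matter. Worked on this step, the rule by the count of molecules keeps -13.9 kcal/mol; computed: -14.6 kcal/mol; 0.7 kcal/mol apart, inside the count's margin of 1.8 kcal/mol. By the class's rule the estimate is -13.9 kcal/mol less 1.0 kcal/mol, or -14.9 kcal/mol: a gap of 0.3 kcal/mol to the computed -14.6 kcal/mol, inside that rule's margin of 0.4 kcal/mol; the nearer estimate is the class's.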